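`C[C:2]([O:3][C@@H:9](c1ccc(F)cc1)[CH:5]=[CH2:1])=[CH2:6]`

What changes in this rearrangement when the 4-fluorophenyl group on C9 is replaced by a 2-furyl group?

Let us start from the drawing, with the 4-fluorophenyl member: `C[C:2]([O:3][C@@H:9](c1ccc(F)cc1)[CH:5]=[CH2:1])=[CH2:6]>>C[C:2](=[O:3])[CH2:6][CH2:1]/[CH:5]=[CH:9]\c1ccc(F)cc1`. The 2-furyl member starts from `[CH2:1]=[CH:5][C@@H:9]([O:3][C:2](=[CH2:6])C)c1ccco1`, and the two differ in the ring on C9 and in nothing else. C9 also holds O3 and C5. O3 joins it to C2, which carries a methyl group and the methylene end C6. The varied ring sits directly on an atom that loses a bond. In this step, C6-C1 forms and O3-C9 breaks. C2-O3 rises to a double bond and C9-C5 rises to a double bond, while C6-C2 and C5-C1 each drop to a single bond.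

What should the swap do? The forecaster reasoned that positive character would gather at C9 in the transition state. It expected the ring on C9 to set the barrier through the electron density it could give to that centre. The forecaster judged a 2-furyl ring an excellent neighbour for such a centre and a 4-fluorophenyl ring a weaker one. The forecaster expected the 2-furyl member to reach its transition state more easily, and it guessed the size of the gap too.

What follows is electronic energy at ωB97M-V/def2-TZVP on geometries from B3LYP-D3(BJ)/def2-SVP in the gas phase, with each barrier counted from the reactant at its lowest located minimum, wherever nothing else is named. On the direction of the effect, the blind forecast that the 2-furyl member would have the lower barrier holds: the barrier in electronic energy above the reactant at its lowest located minimum at ωB97M-V/def2-TZVP//B3LYP-D3(BJ)/def2-SVP in the gas phase for the 4-fluorophenyl member, 32.0 kcal/mol, is higher than that for the 2-furyl member, 30.6 kcal/mol. The blind forecast of 2.0 kcal/mol for the gap by which the 2-furyl member would lie below the other, both barriers taken in electronic energy above the reactant at its lowest located minimum at ωB97M-V/def2-TZVP//B3LYP-D3(BJ)/def2-SVP in the gas phase, came out 0.6 kcal/mol too large, which counts as a hit. Between the two members, the barrier in electronic energy above the reactant at its lowest located minimum at ωB97M-V/def2-TZVP//B3LYP-D3(BJ)/def2-SVP in the gas phase of the 4-fluorophenyl member lies 1.4 kcal/mol above that of the 2-furyl member.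

Now look inside each transition state. Charges are IAO charges and bond orders are Wiberg bond orders in the IAO basis, at B3LYP-D3(BJ)/def2-SVP. Begin with O3-C9, the bond on the carbon that bears the ring, and set C6-C1 beside it. O3-C9 is further along than C6-C1 at the transition state of the 4-fluorophenyl member, and O3-C9 is further along than C6-C1 at the transition state of the 2-furyl member. Beyond those two statements, the two members are about the same in the share of its change in bond order that C6-C1 has made, the share of its change in bond order that O3-C9 has made, the charge on C6, the charge on O3 and the charge on C1, all at the transition state. At C9 itself, the 4-fluorophenyl member has a charge of 0.01 e on C9 at the transition state of the 4-fluorophenyl member, and the 2-furyl member has a charge of -0.01 e on C9 at the transition state of the 2-furyl member.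

Then see where the step ends, with the ketone formed at C2 and O3. The reaction energy in electronic energy between the reactant and the product, each at its lowest located minimum at ωB97M-V/def2-TZVP//B3LYP-D3(BJ)/def2-SVP in the gas phase for the 4-fluorophenyl member, -20.4 kcal/mol, is higher than that for the 2-furyl member, -24.1 kcal/mol. Finally, the barrier in electronic energy above the reactant at its lowest located minimum at B3LYP-D3(BJ)/def2-SVP in the gas phase for the 4-fluorophenyl member, 25.2 kcal/mol, is higher than that for the 2-furyl member, 21.8 kcal/mol.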